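`C[C@@H:6](c1ncco1)[C:3](=O)[CH:1]=[N+:5]=[N-:9]`

The carbon C1 carries one hydrogen and the diazo group, with N5 bound directly to it and N9 at the terminus; N5 is drawn with a positive formal charge and N9 with a negative one. On its other side C1 is bonded to the carbonyl carbon C3, and C3 in turn to C6. C6 is a stereocentre that bears a methyl group, a hydrogen and an oxazole ring. The oxazole ring has five atoms, among them one oxygen and one nitrogen, and the carbon that carries the substituent lies between those two. The step is drawn as `C[C@@H:6](c1ncco1)[C:3](=O)[CH:1]=[N+:5]=[N-:9]>>C[C@@H:6](c1ncco1)[CH:1]=[C:3]=O.[N:5]#[N:9]`.

Going through the two sides atom by atom gives the changes. On the right C6 stands on C1, and C3 keeps its oxygen but no longer holds C6. C6-C1 forms and C6-C3 breaks: the substituted carbon shifts from the carbonyl carbon to its neighbour. C1-N5 breaks, and the two nitrogens leave as dinitrogen. N5-N9 rises to a triple bond, and the formal charges on both nitrogens are gone. C3-C1 rises to a double bond, and C3 ends up doubly bonded to both C1 and its oxygen, which makes the product a ketene. The methyl group, the hydrogen and the oxazole ring stay on C6, and no bond of the ring changes. The drawn configuration at C6 is the same on both sides, with C1 in the place of C3. How high is the saddle point that separates the diazo ketone from the ketene and dinitrogen?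

No structure was relaxed in a solvent: each number there rests on single points at the gas-phase geometries and is set against the gas phase; energies are electronic, at B3LYP-D3(BJ)/def2-SVP, the barrier counted from the minimum at the reactant end of the path; 0.5 kcal/mol or less counts as about the same. The calculation gives this step a barrier of 44.5 kcal/mol in the gas phase. In the conductor-like model acetonitrile lowers the barrier by 0.7 kcal/mol and toluene lowers it by 0.4 kcal/mol: the second counts as about the same as in the gas phase. In SMD acetonitrile lowers the barrier by 0.1 kcal/mol and toluene raises it by 0.7 kcal/mol: the first counts as about the same as in the gas phase. For toluene SMD leaves the barrier 1.1 kcal/mol above the conductor-like model's, the larger of the two gaps between the models. The charges are IAO charges. The labelled atoms are, as drawn, the diazo carbon C1, the carbonyl carbon C3, the stereocentre C6 and the diazo nitrogens N5 and N9; at them C6-C1 forms, C6-C3 and C1-N5 break, C3-C1 rises to a double bond and N5-N9 rises to a triple bond. The labelled atoms bear 0.34 e less charge, whatever its sign, at the transition state than at the reactant end of the path. Take 100 steps computed alike whose labelled atoms bear over 0.10 e less charge, signs aside, at the transition state: acetonitrile in the conductor-like model lowers the barrier in 31 of them, leaves it about the same in 36 and raises it in 33; this step is among the 31 with the lower barrier; in SMD acetonitrile leaves this step's barrier about the same. On the same geometries the more reliable ωB97M-V/def2-TZVP gives this step a gas-phase barrier of 35.3 kcal/mol.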